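Exam question: for the step below, which bonds change, how long are they at the saddle point, and how high is the barrier?

The step as drawn is `c1cc2nc(Oc3ccc(cc3)O[C@@H](C)C(NO[CH2:5])=O)cnc2cc1Cl.O=C([CH:7]=[CH2:6])OC>>c12c(ccc(c2)Cl)nc(cn1)Oc1ccc(cc1)O[C@@H](C)C(NO[CH2:5][CH2:6][CH:7]C(=O)OC)=O`. C5 of the substrate is a radical carbon with two hydrogens, bonded to an oxygen, and that oxygen is bonded to the nitrogen of an amide group. C6 is the terminal methylene carbon of the methyl acrylate, and its neighbour C7 carries the ester group. As drawn, the step is an attack of a carbon radical on an alkene that bears an acceptor group. One bond forms, C5-C6, and C6-C7 turns into a single bond. In the product C7 is the radical carbon, with the ester group on it, and a chain runs from C7 through C6 and C5 to the oxygen.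

How long is the double bond of the methyl acrylate in the reactants? The calculation finds C6-C7 measuring 1.33 Å at the reactant end. How far apart are C5 and C6 at the saddle, and what has become of C6-C7 there? The saddle point shows C5-C6 measuring 2.38 Å at the saddle point and C6-C7 at 1.35 Å at the transition state. What lengths do the two bonds have in the product? The optimised structure has C5-C6 at 1.53 Å at the end of the path and C6-C7 at 1.48 Å at the product end of the path.

How large is the barrier, and where does the step finish in energy? The geometries and energies are those of a neural network potential, OrbMol v2. For the energies, barriers count from the complex of both partners, as gas-phase free energy (low modes after Grimme, at 298 K and 1 atm). This step has a 4.7 kcal/mol barrier. For the whole step there is a reaction energy that comes to -24.5 kcal/mol between the two end minima. The start is one located arrangement of the partners, in one conformer, which need not be the lowest. The potential was built to copy ωB97M-V with def2-TZVPD. Not drawn is a hydrogen bond at all three points, from a hydrogen on nitrogen of the substrate to a carbonyl oxygen of the methyl acrylate.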